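A: Look at the groups around the reacting atoms in `Clc1ccccc1/[N:7]=[CH:8]/[C:9]1=[C:5]([CH3:1])CCC1>>Clc1ccccc1[NH:7]/[CH:8]=[C:9]1/CCC[C:5]1=[CH2:1]`. C1 is a methyl carbon carrying H1, and it sits on the ring carbon C5. C5 is double-bonded to C9 in a five-membered ring. C9 carries the imine carbon C8, and C8 is double-bonded to N7, which bears a chlorophenyl ring.

B: Which bonds change as drawn?

A: H1-N7 forms and H1-C1 breaks. C1-C5 and C9-C8 rise to double bonds, while C5-C9 and C8-N7 drop to single bonds.

As drawn, from left to right, this step is a [1,5] sigmatropic shift of hydrogen from a methyl group, cis to the imine carbon and facing the lone pair of nitrogen, to the nitrogen of a 1-azadiene, giving a dienamine.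

B: What would one expect of the barrier from the structures alone?

A: The forecaster reasoned that a strong carbon-hydrogen bond would break while the new bond to nitrogen would be only partly formed. It expected the pi system to reorganise in one motion. It reasoned that a nitrogen end would be a better acceptor than a carbon end, and it expected this to lower the barrier somewhat.

B: And the energy of the product?

A: The forecaster judged the imine conjugated with a tetrasubstituted ring alkene to be a favourable arrangement. It thought the enamine and the exocyclic methylene a less stable pattern. It reasoned that going from imine to enamine would cost energy. It expected conjugation of the enamine with the aryl ring and the diene to make up part of that cost. It concluded that the step would end uphill.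

B: Which number do we quote for the climb?

A: Here the level is ωB97M-V/def2-TZVP//B3LYP-D3(BJ)/def2-SVP in the gas phase, energies are told in electronic energy and a barrier is measured from the reactant at its lowest located minimum, save where something else is named. The calculation finds a 32.2 kcal/mol barrier above the reactant at its lowest located minimum, in electronic energy at ωB97M-V/def2-TZVP//B3LYP-D3(BJ)/def2-SVP in the gas phase.

The blind forecast of 33.0 kcal/mol for the barrier in electronic energy above the reactant at its lowest located minimum at ωB97M-V/def2-TZVP//B3LYP-D3(BJ)/def2-SVP in the gas phase lies 0.8 kcal/mol over the calculated value and counts as a hit.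

B: And with zero-point energy?

A: Next comes a 29.5 kcal/mol barrier above the reactant at its lowest located minimum, in electronic energy with zero-point energy at ωB97M-V/def2-TZVP//B3LYP-D3(BJ)/def2-SVP in the gas phase. Enthalpy gives a 28.7 kcal/mol barrier above the reactant at its lowest located minimum, in enthalpy at ωB97M-V/def2-TZVP//B3LYP-D3(BJ)/def2-SVP in the gas phase.

B: Free energy?

A: The harmonic treatment gives a 30.6 kcal/mol barrier above the reactant at its lowest located minimum, in free energy (harmonic, 1 atm) at ωB97M-V/def2-TZVP//B3LYP-D3(BJ)/def2-SVP in the gas phase.

B: What does the treatment of low modes after Grimme do?

A: It gives each vibration an entropy between that of a harmonic oscillator and that of a free rotor, closer to the rotor the softer the vibration, while zero-point energy and enthalpy stay harmonic. With it, the saddle point stands at a 30.3 kcal/mol barrier above the reactant at its lowest located minimum, in free energy (low modes after Grimme, 1 atm) at ωB97M-V/def2-TZVP//B3LYP-D3(BJ)/def2-SVP in the gas phase.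

B: And the molar standard state?

A: The harmonic count there shows a 30.6 kcal/mol barrier above the reactant at its lowest located minimum, in free energy (harmonic, 1 M) at ωB97M-V/def2-TZVP//B3LYP-D3(BJ)/def2-SVP in the gas phase. The Grimme count there shows a 30.3 kcal/mol barrier above the reactant at its lowest located minimum, in free energy (low modes after Grimme, 1 M) at ωB97M-V/def2-TZVP//B3LYP-D3(BJ)/def2-SVP in the gas phase.

B: From where else can the climb be counted?

A: From the end of the path itself, which yields a 30.1 kcal/mol barrier above the minimum at the reactant end of the path, in electronic energy at ωB97M-V/def2-TZVP//B3LYP-D3(BJ)/def2-SVP in the gas phase.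

B: Where does the step lead?

A: The path carries a 2.5 kcal/mol reaction energy between the minima at the two ends of the path, in electronic energy at ωB97M-V/def2-TZVP//B3LYP-D3(BJ)/def2-SVP in the gas phase. The path also has a 0.5 kcal/mol reaction energy between the minima at the two ends of the path, in electronic energy at B3LYP-D3(BJ)/def2-SVP in the gas phase. The step shows a 4.6 kcal/mol reaction energy between the reactant and the product, each at its lowest located minimum, in electronic energy at ωB97M-V/def2-TZVP//B3LYP-D3(BJ)/def2-SVP in the gas phase.

The blind forecast of 5.0 kcal/mol for the reaction energy in electronic energy between the reactant and the product, each at its lowest located minimum at ωB97M-V/def2-TZVP//B3LYP-D3(BJ)/def2-SVP in the gas phase lies 0.4 kcal/mol over the calculated value and counts as a hit.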